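Which bonds have to be made and broken to turn the left side into the right side of `C[S:3][O:9][C:8]1([C:1]#[C:6]C#N)CCC1>>C[S@:3](=[O:9])[C:6](C#N)=[C:1]=[C:8]1CCC1`?

Start with the labels: C6-S3 has to be made, and C8-O9 has to be broken. The step drawn here, read from left to right, is a [2,3]-sigmatropic rearrangement of a propargylic sulfenate to an allenyl sulfoxide.

Let us take the left side slowly. In the propargylic sulfenate, O9 stands between S3 and C8, with a single bond to each. S3 carries a methyl group. C8 is a member of a four-membered carbon ring, and it also bears the alkyne carbon C1. The triple bond runs from C1 to C6, and C6 carries the cyano group.

Now look at the right side. In the allenyl sulfoxide, S3 is bonded to C6, and C6 is the carbon that bears the cyano group. O9 has lost its bond to C8 and is bonded to S3 alone. O9-S3 rises to a double bond. C6-C1, drawn triple on the left, is drawn double on the right. C1-C8 rises to a double bond, and this gives the allene C6, C1, C8, with C8 as the ring atom at its far end. S3 is drawn with a defined configuration in the product, and it is a stereocentre there.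

At the transition state, S3, O9, C8, C1 and C6 form a ring of five atoms.

The level is B3LYP-D3(BJ)/def2-SVP in the gas phase, for geometries and harmonic frequencies too; in this class one molecule becomes another; a reaction energy here is the product side's energy less the reactant side's, taken between the reactant and the product, each at its lowest located minimum. For this step the calculation gives a reaction energy of 10.8 kcal/mol in electronic energy and of 10.0 kcal/mol with zero-point energy: its correction is -0.8 kcal/mol. Every vibration keeps some energy even at absolute zero, its zero-point energy, and the correction is the change of that energy; the number of molecules stays the same, so no free motion is traded for vibration: the correction comes from vibrations that have grown stiffer or softer. Across all classes, over 17,607 computed steps in which one molecule becomes another (none larger than 26 non-hydrogen atoms), the median correction is 0.0 kcal/mol, four in five from -0.9 kcal/mol to +1.9 kcal/mol; for a step whose class is not counted, that gives the rule by the count of molecules: the electronic reaction energy as it stands, margin 1.9 kcal/mol. The 138 steps counted for this class have their median correction at -1.0 kcal/mol, and four in five of the corrections lie between -1.2 kcal/mol and -0.3 kcal/mol; this step lies inside that range. For a further step of the class: take 1.0 kcal/mol off its electronic reaction energy to obtain the one with zero-point energy; margin 0.7 kcal/mol, and at least four in five of the counted corrections lie that near the median; what the margin covers is the correction's spread, not the error of a reaction energy; this class's margin exceeds half of its median correction (0.7 kcal/mol against 1.0 kcal/mol): four in five counted steps are corrected the same way, by anything from -1.2 kcal/mol to -0.3 kcal/mol, so the class's rule gives the sign rather than the amount. This step by the count of molecules: 10.8 kcal/mol unchanged, against 10.0 kcal/mol from the calculation, a gap of 0.8 kcal/mol, inside the count's margin of 1.9 kcal/mol. With the class known, 10.8 kcal/mol less 1.0 kcal/mol comes to 9.8 kcal/mol, which leaves 0.2 kcal/mol to the computed 10.0 kcal/mol, inside the class's margin of 0.7 kcal/mol; on this step the class's rule is the closer of the two. A basis as small as def2-SVP describes oxidised sulfur poorly. This step's electronic reaction energy is better taken from ωB97M-V/def2-TZVP, which on the same geometries gives +1.4 kcal/mol. By experiment this kind of rearrangement runs downhill, even where a calculation makes it uphill: in solution, propargylic sulfenates as a rule turn wholly into the allenyl sulfoxides.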